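Which bonds have to be made and broken in `CC(=O)[CH:1]=[N+:5]=[N-:7].C/[N:3]=[CH:4]/CC(F)F>>CC(=O)[C@H:1]1[N:5]=[N:7][N:3](C)[C@H:4]1CC(F)F`? As drawn, from left to right, this step is a 1,3-dipolar cycloaddition of a diazo compound to an imine. Two bonds form, C1-C4 and N7-N3, and every pair of atoms bonded on the left stays bonded on the right. C1-N5 drops to a single bond, and C4-N3 drops to a single bond. N5-N7 is drawn as a double bond on both sides of the arrow.

What are you looking at on the left? The diazo compound is a chain of three atoms, C1, N5 and N7, joined by two double bonds. C1 carries one hydrogen and an acetyl group, with the carbonyl carbon bonded directly to C1. N5 bears the formal plus charge. N7, the end of the chain, bears the formal minus charge and has no substituent.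

And the imine? Its double bond joins C4 to N3. N3 carries a methyl group. C4 carries one hydrogen and a side chain, a methylene carbon attached to a carbon with two fluorines and a hydrogen. The methyl group and the side chain stand on opposite sides of that double bond as drawn. No bond inside the acetyl group, the methyl group or the side chain changes.

Which ends meet? The carbon end of the diazo compound, C1, bonds to the imine carbon C4, and its nitrogen end, N7, bonds to the imine nitrogen N3. At the saddle point the reacting atoms form a ring of five atoms, and the carbonyl of the acetyl group there is s-cis to the C1-N5 bond.

What is new on the right? The product has a five-membered ring of two carbons and three nitrogens, running C1, N5, N7, N3, C4, and it carries no formal charges. C1 and C4 each keep their hydrogen and their substituent and are now stereocentres as drawn, and N3 bears its methyl group and three single bonds in all.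

Counted from the separated molecules; in this class two molecules meet at the saddle point; all at B3LYP-D3(BJ)/def2-SVP, geometries and harmonic frequencies too, as ideal gases at 298.15 K and 1 atm each. Added here are the changes in zero-point energy and thermal enthalpy and the entropy term, which is minus the temperature times the change in entropy. A correction of +15.3 kcal/mol leads from 20.5 kcal/mol in electronic energy to 35.8 kcal/mol in free energy. The entropy term alone comes to +14.5 kcal/mol: at the saddle point two molecules move as one unit, and free motion has turned into vibration. In the 54 reactions counted for this class the median correction is +14.7 kcal/mol, four in five from +13.8 kcal/mol to +15.8 kcal/mol; here it lies inside that range. A margin of 1.1 kcal/mol around the electronic barrier plus 14.7 kcal/mol took in at least four in five of these reactions: keep it for a further reaction. 20.5 kcal/mol plus 14.7 kcal/mol makes 35.2 kcal/mol; computed: 35.8 kcal/mol; the gap, 0.6 kcal/mol, lies inside the margin.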